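The reaction `COC(=O)[C:2](C#N)=[N+:3]=[N-:4].CO[CH:1]=[CH2:5]>>COC(=O)[C@@:2]1(C#N)[N:3]=[N:4][CH2:5][C@H:1]1OC` asks for two new bonds: C2-C1 forms and N4-C5 forms. Of the bonds already present, C2-N3 drops to a single bond and C1-C5 drops to a single bond. The step drawn here, read from left to right, is a 1,3-dipolar cycloaddition of a diazo compound to an alkene.

The diazo compound, `COC(=O)[C:2](C#N)=[N+:3]=[N-:4]`, is methyl cyanodiazoacetate. Its C2 carries the methyl ester group and the cyano group and holds no hydrogen, and it is joined by a double bond to N3. As drawn, N3 bears the formal positive charge and N4 the formal negative charge. N3 and N4 are joined by a double bond on both sides of the arrow. The alkene, `[CH2:5]=[CH:1]OC`, is methyl vinyl ether. Its C1 carries the methoxy group and one hydrogen, and C5 is the methylene end, with two hydrogens. Three atoms of the diazo compound take part, C2, N3 and N4, and two of the alkene, C1 and C5. The two ends of the diazo unit, C2 and N4, are the atoms that receive new partners: C2 meets C1, the carbon with the methoxy group, and N4 meets C5, the methylene end.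

The product, `COC(=O)[C@@:2]1(C#N)[N:3]=[N:4][CH2:5][C@H:1]1OC`, is a five-membered ring of C2, N3, N4, C5 and C1, and it has no formal charges. C2 now bears the ester group, the cyano group, N3 and C1, while C1 bears the methoxy group, one hydrogen, C2 and C5. Both C2 and C1 are stereocentres, drawn with one defined relative configuration.

Barriers from the separated molecules, in electronic energy, in the gas phase, on geometries optimised at B3LYP-D3(BJ)/def2-SVP. This step's barrier is 23.5 kcal/mol at M06-2X/def2-TZVP and 21.8 kcal/mol at ωB97M-V/def2-TZVP: it moves by -1.7 kcal/mol. In its class, 633 steps computed alike, the same change comes to -1.5 kcal/mol in the median and to between -2.0 kcal/mol and -0.9 kcal/mol in eight of ten: this step lies inside that span. The barrier at M06-2X/def2-TZVP with the class's median added came within 0.6 kcal/mol of the barrier at ωB97M-V/def2-TZVP in eight of ten or more of these steps: allow for as much on a next step of the class. On this step itself 23.5 kcal/mol with the median added gives 22.0 kcal/mol, 0.2 kcal/mol from the 21.8 kcal/mol at ωB97M-V/def2-TZVP: within that allowance.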